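`C/[CH:3]=[CH:6]\N.N[CH:8]=[O:4]`

The question is which bonds change in each of three channels open to one pair of reactants, what the saddle points look like and how high each barrier is.

The answer begins with the drawn structures. In `C/[CH:3]=[CH:6]\N` the double bond joins C3 and C6; a methyl group sits on C3 and an amino group on C6. In `N[CH:8]=O` an amino group, a doubly bonded oxygen and the hydrogen H8 all sit on C8, and the oxygen is O4 in `N[CH:8]=[O:4]`.

Channel 2 is drawn as `C/[CH:3]=[CH:6]\N.N[CH:8]=[O:4]>>C[CH:3]1[O:4][CH:8](N)[CH:6]1N`. Here C6-C8 and C3-O4 form, while C6-C3 and C8-O4 each drop to a single bond. Channel 3 is drawn as `C/[CH:3]=[CH:6]\N.N[CH:8]=[O:4]>>C[CH:3]1[C@H:8](N)[O:4][C@H:6]1N`. Here C3-C8 and C6-O4 form, and the same two bonds, C6-C3 and C8-O4, each drop to a single bond. O4 is bonded to C3 in the product of channel 2 and to C6 in the product of channel 3. Both of these products are rings of four atoms. Channel 1 is drawn as `C/[CH:3]=[CH:6]\N.N[CH:8]=O>>C[CH2:3][CH:6](N)[C:8](N)=O`. Here C3-H8 and C6-C8 form, C8-H8 breaks and C6-C3 drops to a single bond, which gives an open chain. In each channel the reacting atoms form a ring of four atoms at the transition state.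

From these structures the forecaster reasoned that the nitrogen on C6 would push electron density onto C3. It thought that C6 could carry positive character with help from the lone pair of its amino group. The forecaster expected C8 to accept electrons and O4 to donate them. The forecaster reasoned that channel 3 would join the nucleophilic C3 to the electrophilic C8 and O4 to the nitrogen-stabilised C6. It judged that channel 2 would be the mismatched pairing, with positive charge on C3 supported only by a methyl group. The forecaster expected that the transition state of channel 2 would lie clearly above that of channel 3. The forecaster argued that channel 1 would need a strong carbon-hydrogen bond to break in a tight four-centre geometry. It judged that this channel would have the highest barrier of the three despite its favourable product.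

Barriers are counted from the separate reactants, each as the data set optimised it on its own; unless something else is named they are given in electronic energy, in the gas phase, at B3LYP-D3/TZVP. The energies are the RGD1 data set's own, at B3LYP-D3/TZVP; the set assigned each saddle point to its reaction with a trained classifier and reports no path followed from any of them at a DFT level; bond orders and charges are ours, at B3LYP-D3(BJ)/def2-SVP on the data set's geometries. The blind forecast that the barriers would rise in the order channel 3, channel 2 and channel 1 holds: in rising order of the barrier in electronic energy at B3LYP-D3/TZVP in the gas phase (above the separate reactants, each as the data set optimised it on its own): channel 3, 44.4 kcal/mol; channel 2, 64.4 kcal/mol; channel 1, 74.3 kcal/mol.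

Next come the geometries of the saddle points. The optimised structure has 1.67 Å for C3-C8 and 2.38 Å for C6-O4 at the transition state of channel 3. The calculation finds 1.92 Å for C6-C8 and 2.03 Å for C3-O4 at the transition state of channel 2. The remaining saddle point shows 1.61 Å for C3-H8 and 1.73 Å for C6-C8 and 1.23 Å for C8-H8 at the transition state of channel 1.

In the calculation, the barrier in electronic energy at B3LYP-D3/TZVP in the gas phase (above the separate reactants, each as the data set optimised it on its own) of channel 3 lies 20.0 kcal/mol below that of channel 2. No winner is named among these channels: the data set holds further channels from this reactant that are not told here.

The next question is how far each changing bond has come. By bond order is meant the Wiberg bond order in the IAO basis, by charge the IAO charge, at B3LYP-D3(BJ)/def2-SVP on the data set's geometries. The transition state is central in all three channels. At the transition state of channel 3, C3-C8 is further along than C6-O4. At the transition state of channel 1, C3-H8 is less advanced than C6-C8, and C6-C8 is further along than C8-H8 at the transition state of channel 1.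

Charges at the saddle points come next. The computed structure of the first ring closure carries -0.18 e on C3 at the transition state of channel 3 and 0.19 e on C6. Its counterpart carries 0.08 e on C3 at the transition state of channel 2 and -0.15 e on C6. The oxygen atoms of the two structures carry -0.73 e on O4 at the transition state of channel 3 and -0.61 e on O4 at the transition state of channel 2. The two carbons of the former double bond in the third structure carry -0.09 e on C6 at the transition state of channel 1 and 0.02 e on C3.

Now the computed reaction energies. In rising order of the reaction energy in electronic energy at B3LYP-D3/TZVP in the gas phase (between the molecules of the two sides, each as the data set optimised it on its own): channel 1, -23.5 kcal/mol; channel 3, 9.0 kcal/mol; channel 2, 14.6 kcal/mol.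

Does the reaction energy go along with the barrier here?

Among the three channels, in two of the three pairs that differ in both, the lower barrier in electronic energy at B3LYP-D3/TZVP in the gas phase goes with the higher reaction energy, in the other one with the lower: the two do not go one way together.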